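What can be read off the drawn structures, and what has to be computed? In `[O-:8][N+:9]#[C:7]C(F)(F)F`, C7 carries a trifluoromethyl group and is joined to N9, which bears the formal positive charge; O8 on N9 bears the formal negative charge. In `C[C:3]1=[CH:2]CCC1=O`, C2 and C3 are the two doubly bonded atoms of a five-membered ring. C3 carries a methyl group and stands next to the ketone carbonyl carbon, while C2 carries one hydrogen and stands next to a methylene group.

As drawn, from left to right, this step is a 1,3-dipolar cycloaddition of a nitrile oxide to an alkene.

The drawn product names the changes: C7-C2 forms, O8-C3 forms, C2-C3 drops to a single bond and C7-N9 drops to a double bond. At the saddle point the reacting atoms form a ring of five atoms. That saddle point and the minima on both sides were optimised at B3LYP-D3(BJ)/def2-SVP, and every other level here is a single point on those structures. Two questions stay open. How high is the barrier at each level, and what is the reaction energy at each?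

the level is B3LYP-D3(BJ)/def2-SVP in the gas phase and the energies are given in electronic energy, unless something else is named; a barrier is counted from the separated molecules. For the starting level the calculation has a barrier in electronic energy above the separated molecules at B3LYP-D3(BJ)/def2-SVP in the gas phase that comes to 6.2 kcal/mol. The two sides of the step stand apart by a -43.5 kcal/mol reaction energy in electronic energy between the separate, relaxed molecules of the two sides at B3LYP-D3(BJ)/def2-SVP in the gas phase.

What happens once the dispersion term is taken away? One such single point yields a barrier in electronic energy above the separated molecules at B3LYP/6-31G(d)//B3LYP-D3(BJ)/def2-SVP in the gas phase that comes to 12.7 kcal/mol. Its two sides are separated by a -39.0 kcal/mol reaction energy in electronic energy between the separate, relaxed molecules of the two sides at B3LYP/6-31G(d)//B3LYP-D3(BJ)/def2-SVP in the gas phase. What is the shift? Set against B3LYP-D3(BJ)/def2-SVP, B3LYP/6-31G(d)//B3LYP-D3(BJ)/def2-SVP raises the barrier, counted from the separated molecules, by 6.6 kcal/mol, both in electronic energy in the gas phase. A second single point, with another basis set, yields a barrier in electronic energy above the separated molecules at B3LYP/def2-SVP//B3LYP-D3(BJ)/def2-SVP in the gas phase that comes to 14.1 kcal/mol. Beside it stands a -35.6 kcal/mol reaction energy in electronic energy between the separate, relaxed molecules of the two sides at B3LYP/def2-SVP//B3LYP-D3(BJ)/def2-SVP in the gas phase. What does the dispersion term itself do at the starting level? At B3LYP-D3(BJ)/def2-SVP, in electronic energy, the D3(BJ) dispersion term lowers the barrier, counted from the separated molecules, by 7.9 kcal/mol.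

Now the dispersion term is back in place and the basis set changes. This single point yields a barrier in electronic energy above the separated molecules at B3LYP-D3(BJ)/def2-TZVP//B3LYP-D3(BJ)/def2-SVP in the gas phase that comes to 10.1 kcal/mol. Its two sides are separated by a -38.0 kcal/mol reaction energy in electronic energy between the separate, relaxed molecules of the two sides at B3LYP-D3(BJ)/def2-TZVP//B3LYP-D3(BJ)/def2-SVP in the gas phase. How large is the shift here? Set against B3LYP-D3(BJ)/def2-SVP, B3LYP-D3(BJ)/def2-TZVP//B3LYP-D3(BJ)/def2-SVP raises the barrier, counted from the separated molecules, by 4.0 kcal/mol, both in electronic energy in the gas phase.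

The next question concerns another functional on the original basis set. The calculation returns a barrier in electronic energy above the separated molecules at PBE0-D3(BJ)/def2-SVP//B3LYP-D3(BJ)/def2-SVP in the gas phase that comes to 6.9 kcal/mol. With it comes a -49.2 kcal/mol reaction energy in electronic energy between the separate, relaxed molecules of the two sides at PBE0-D3(BJ)/def2-SVP//B3LYP-D3(BJ)/def2-SVP in the gas phase. And the shift? Set against B3LYP-D3(BJ)/def2-SVP, PBE0-D3(BJ)/def2-SVP//B3LYP-D3(BJ)/def2-SVP moves the barrier, counted from the separated molecules, by 0.8 kcal/mol, which counts as about the same, both in electronic energy in the gas phase.

The remaining level differs in both functional and basis set. Here the step has a barrier in electronic energy above the separated molecules at ωB97M-V/def2-TZVP//B3LYP-D3(BJ)/def2-SVP in the gas phase that comes to 12.2 kcal/mol. Its two sides are separated by a -50.5 kcal/mol reaction energy in electronic energy between the separate, relaxed molecules of the two sides at ωB97M-V/def2-TZVP//B3LYP-D3(BJ)/def2-SVP in the gas phase. What shift remains to be stated? Set against B3LYP-D3(BJ)/def2-SVP, ωB97M-V/def2-TZVP//B3LYP-D3(BJ)/def2-SVP raises the barrier, counted from the separated molecules, by 6.1 kcal/mol, both in electronic energy in the gas phase.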